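`COC(=O)[C:9](C(C)=O)=[N+:8]=[N-:4].COC(=O)OC[C:7]#[CH:2]`

The bonds to be made are C9-C2 and N4-C7, and none is drawn as broken in `COC(=O)[C:9](C(C)=O)=[N+:8]=[N-:4].COC(=O)OC[C:7]#[CH:2]>>COC(=O)OC[C:7]1=[CH:2][C@@:9](C(C)=O)(C(=O)OC)[N:8]=[N:4]1`. What exactly does the drawing commit us to? C9 carries the ester group and the acetyl group and is bonded to N8, while N4 is the end atom of the diazo unit. C7 bears the methylene that carries the carbonate group, and C2 is the terminal alkyne carbon. C2-C7 is drawn triple on the left and double on the right, and N8-C9 goes from double to single. The drawn product holds a five-membered ring of three carbons and two nitrogens. The step drawn here, read from left to right, is a 1,3-dipolar cycloaddition of a diazo compound to an alkyne.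

The saddle point and the minima on both sides were optimised at B3LYP-D3(BJ)/def2-SVP, and every other level here is a single point on those structures. Two things remain open. How high is the barrier at each level? And how far apart do the levels put it?

The level is B3LYP-D3(BJ)/def2-SVP in the gas phase, the energies are given in electronic energy and a barrier is counted from the separated molecules, unless something else is named. A sceptic begins with the level of the optimisation, where the step has to pass a 16.3 kcal/mol barrier at B3LYP-D3(BJ)/def2-SVP in the gas phase, in electronic energy, above the separated molecules. Can one number speak for the step? The other levels have to be asked as well. The first single point gives a 24.1 kcal/mol barrier at B3LYP/6-31G(d)//B3LYP-D3(BJ)/def2-SVP in the gas phase, in electronic energy, above the separated molecules. The next one brings a 25.4 kcal/mol barrier at B3LYP/def2-SVP//B3LYP-D3(BJ)/def2-SVP in the gas phase, in electronic energy, above the separated molecules. A third single point yields a 25.0 kcal/mol barrier at ωB97X-D/def2-TZVP//B3LYP-D3(BJ)/def2-SVP in the gas phase, in electronic energy, above the separated molecules. The series closes with a 21.9 kcal/mol barrier at ωB97M-V/def2-TZVP//B3LYP-D3(BJ)/def2-SVP in the gas phase, in electronic energy, above the separated molecules.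

What lies between the two ends of the step? The level of the optimisation answers with a -41.2 kcal/mol reaction energy at B3LYP-D3(BJ)/def2-SVP in the gas phase, in electronic energy, between the separate, relaxed molecules of the two sides. The first single point gives a -35.2 kcal/mol reaction energy at B3LYP/6-31G(d)//B3LYP-D3(BJ)/def2-SVP in the gas phase, in electronic energy, between the separate, relaxed molecules of the two sides. The next one brings a -32.4 kcal/mol reaction energy at B3LYP/def2-SVP//B3LYP-D3(BJ)/def2-SVP in the gas phase, in electronic energy, between the separate, relaxed molecules of the two sides. A third yields a -39.4 kcal/mol reaction energy at ωB97X-D/def2-TZVP//B3LYP-D3(BJ)/def2-SVP in the gas phase, in electronic energy, between the separate, relaxed molecules of the two sides. The series closes with a -41.8 kcal/mol reaction energy at ωB97M-V/def2-TZVP//B3LYP-D3(BJ)/def2-SVP in the gas phase, in electronic energy, between the separate, relaxed molecules of the two sides.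

How large, then, is each gap in the barrier, taken level by level? For the first single point, from B3LYP-D3(BJ)/def2-SVP to B3LYP/6-31G(d)//B3LYP-D3(BJ)/def2-SVP the barrier, counted from the separated molecules, rises by 7.8 kcal/mol; both barriers are in electronic energy in the gas phase. The level of the optimisation also holds a term that can be taken out alone: at B3LYP-D3(BJ)/def2-SVP, in electronic energy, the D3(BJ) dispersion term lowers the barrier, counted from the separated molecules, by 9.1 kcal/mol. Of the remaining two levels, the first gives this account: from B3LYP-D3(BJ)/def2-SVP to ωB97X-D/def2-TZVP//B3LYP-D3(BJ)/def2-SVP the barrier, counted from the separated molecules, rises by 8.7 kcal/mol; both barriers are in electronic energy in the gas phase. For the end of the series, from B3LYP-D3(BJ)/def2-SVP to ωB97M-V/def2-TZVP//B3LYP-D3(BJ)/def2-SVP the barrier, counted from the separated molecules, rises by 5.6 kcal/mol; both barriers are in electronic energy in the gas phase.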